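Take `O=[C:5]1[C@H:3]2[CH:7]=[C:9](C(F)(F)F)[C@@H:11]([O:6]1)[C:4](c1ncco1)=[CH:8]2>>O=[C:5]=[O:6].FC(F)(F)[c:9]1[cH:7][cH:3][cH:8][c:4](-c2ncco2)[cH:11]1`: which bonds have to be made, and which broken? As drawn, from left to right, this step is a retro-Diels-Alder loss of carbon dioxide from the bicyclic adduct of a 2-pyrone and an alkyne. Read the labels and you have it: C3-C5 breaks, C11-O6 breaks, and no new bond joins atoms that stand apart in the reactant. What is that reactant? In `O=[C:5]1[O:6][C@H:11]2[C:4](c3ncco3)=[CH:8][C@@H:3]1[CH:7]=[C:9]2C(F)(F)F` you find C3 and C11 as bridgeheads, each carrying one hydrogen and each drawn as a stereocentre. Three bridges of two atoms run between them: C5 with O6, C7 with C9, and C8 with C4. C5 is a carbonyl carbon and O6 is the ring oxygen bonded to it, and this bridge is a cyclic ester.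

What comes away? C5, O6 and the carbonyl oxygen make up `O=[C:5]=[O:6]`, and O6-C5 rises to a double bond. And what remains? The two bridgeheads and the carbons of the other two bridges make up the benzene ring of `FC(F)(F)[c:9]1[cH:7][cH:3][cH:8][c:4](-c2ncco2)[cH:11]1`. C3-C7, C3-C8, C9-C11 and C11-C4 are drawn single in the reactant, and each gains double-bond character. C7-C9 and C8-C4 are drawn double in the reactant, and on the product side they are bonds of the benzene ring.

What sits at the reacting atoms? C9 carries the trifluoromethyl group, and C4 carries an oxazole ring, attached through the carbon between its nitrogen and its oxygen. C11 stands between those two carbons, and the two groups are meta to each other on the product's benzene ring.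

The class is one in which one molecule becomes two; geometries, harmonic frequencies and energies are all computed at B3LYP-D3(BJ)/def2-SVP in the gas phase; both reaction energies are taken between the separate, relaxed molecules of the two sides, the reactant side's energy being taken off the product side's. In electronic energy the reaction energy is -47.1 kcal/mol, with zero-point energy -49.3 kcal/mol: this step's correction comes to -2.2 kcal/mol. Splitting one molecule into two turns some vibrations into free motion; each vibration holds zero-point energy even at absolute zero, and the product side carries less of that energy. Across all classes, over 8,144 computed steps in which one molecule becomes two (none larger than 24 non-hydrogen atoms), the correction has a median of -3.8 kcal/mol, and four in five lie between -5.0 kcal/mol and -2.4 kcal/mol; for a step whose class is not counted, that gives: electronic reaction energy less 3.8 kcal/mol, margin 1.4 kcal/mol. Narrowed to this class (367 counted steps) the median correction is -2.1 kcal/mol and four in five fall between -2.4 kcal/mol and -1.6 kcal/mol; this step's own correction lies inside that range. The finer rule puts the reaction energy with zero-point energy of a further step of the class at its electronic reaction energy less 2.1 kcal/mol, margin 0.5 kcal/mol (how far that range reaches from its median); the margins told here describe the correction's spread, not the reaction energy's accuracy. On this step, by the count of molecules alone, -47.1 kcal/mol less 3.8 kcal/mol gives -50.9 kcal/mol, 1.6 kcal/mol from the computed -49.3 kcal/mol: outside the count's margin of 1.4 kcal/mol. The class's rule yields -47.1 kcal/mol less 2.1 kcal/mol, that is -49.2 kcal/mol, and leaves 0.1 kcal/mol to the computed -49.3 kcal/mol: inside the class's margin of 0.5 kcal/mol; the nearer estimate is the class's.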